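Bonds to make and break, straight from the atom labels: `C[O:2][C@@H:7](N)[C@H:9]1C[O:3]1>>C[O:2][C@H:9]1C[O:3][C@@H:7]1N`. The steps of one class all share one pattern of changing bonds between the same elements; in this step two carbon-oxygen bonds form and two carbon-oxygen bonds break; the members are steps that start from one molecule, taken from two public data sets and computed anew. For the class it counts which bonds change and which of them share an atom, nothing else in the molecule; no member has more than 9 non-hydrogen atoms.

C7-O3 and C9-O2 form, while C7-O2 and C9-O3 break. Worth keeping straight: O2 changes from C7 to C9 and O3 from C9 to C7, an exchange of oxygens between the two carbons. Now the reactant, atom by atom. It is a neutral molecule with a three-membered ring made of C9, O3 and a methylene carbon. C9 carries one hydrogen, and its bond outside the ring goes to C7. C7 is an open-chain carbon with four different neighbours: O2, an amino group, a hydrogen and C9. O2 is the oxygen of a methoxy group. Both C7 and C9 are drawn as stereocentres. What is new in the product is a four-membered ring of C7, O3, the methylene carbon and C9, with the methoxy group now on C9 and C7 bearing O3 beside its amino group and hydrogen.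

Barriers from the minimum at the reactant end of the path, in electronic energy, in the gas phase, on geometries optimised at B3LYP-D3(BJ)/def2-SVP. This step's barrier is 55.7 kcal/mol at B3LYP/def2-SVP and 55.2 kcal/mol at B3LYP-D3(BJ)/def2-SVP: it moves by -0.5 kcal/mol. That move has a median of -0.3 kcal/mol in its class (127 steps computed alike) and runs from -0.6 kcal/mol to 0.0 kcal/mol in eight of ten: this step lies inside that span. In the median the class hardly moves, by -0.3 kcal/mol: what matters is the allowance; for a next step computed alike expect the barrier at B3LYP-D3(BJ)/def2-SVP within 0.3 kcal/mol of its barrier at B3LYP/def2-SVP plus the class's median: eight of ten or more of the counted steps lay inside. This step's own barriers, 55.7 kcal/mol at B3LYP/def2-SVP and 55.2 kcal/mol at B3LYP-D3(BJ)/def2-SVP, differ by 0.5 kcal/mol; the class's median added gives a sum of 55.4 kcal/mol, 0.2 kcal/mol away: within the allowance. This step belongs to the 127 steps counted.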